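`CC(C)/[CH:2]=[S+:3]/[O-:8].C[C:7]#[C:9]Br`

What happens to the barrier of this ring closure when the isopropyl group on C2 of the sulfine is replaced by a 4-chlorophenyl group?

Begin with what the drawing tells you, before any energy comes in. Here is the isopropyl reaction: `CC(C)/[CH:2]=[S+:3]/[O-:8].C[C:7]#[C:9]Br>>CC(C)[C@@H:2]1[S:3][O:8][C:9](Br)=[C:7]1C`. On the left, the isopropyl group sits on C2. C2 is doubly bonded to S3, and S3 carries O8, with a positive charge drawn on S3 and a negative one on O8. The partner is an alkyne with a methyl group on C7 and a bromine on C9. The other member starts from `[O-:8]/[S+:3]=[CH:2]/c1ccc(Cl)cc1`, with the 4-chlorophenyl group on C2 and the same alkyne as its partner.

Now follow the bonds. C2-C7 forms, O8-C9 forms, C2-S3 drops to a single bond, and C7-C9 drops from a triple to a double bond. The product ring holds five atoms. The group we changed therefore stands directly on an atom that gains a bond.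

From the structures alone, the forecaster reasoned that the 4-chlorophenyl ring conjugated with the carbon-sulfur double bond. It expected C2 to pyramidalize on the way to the transition state, and it reasoned that part of that conjugation would be lost. The forecaster thought the chlorine would nudge the aryl barrier up as well. The isopropyl group should act as a simple inductive donor with no conjugation to give up. The forecaster expected the isopropyl member to have the lower barrier, and it guessed the size of the gap too.

The level is ωB97M-V/def2-TZVP//B3LYP-D3(BJ)/def2-SVP in the gas phase and the energies are given in electronic energy, unless something else is named; a barrier is counted from the separated molecules. On the direction of the effect, the blind forecast that the isopropyl member would have the lower barrier does not hold: the barrier in electronic energy above the separated molecules at ωB97M-V/def2-TZVP//B3LYP-D3(BJ)/def2-SVP in the gas phase for the 4-chlorophenyl member, 20.9 kcal/mol, is lower than that for the isopropyl member, 24.1 kcal/mol. The blind forecast of 2.0 kcal/mol for the gap by which the isopropyl member would lie below the other, both barriers taken in electronic energy above the separated molecules at ωB97M-V/def2-TZVP//B3LYP-D3(BJ)/def2-SVP in the gas phase, came out 5.2 kcal/mol too large. Set side by side, the barrier in electronic energy above the separated molecules at ωB97M-V/def2-TZVP//B3LYP-D3(BJ)/def2-SVP in the gas phase of the 4-chlorophenyl member lies 3.2 kcal/mol below that of the isopropyl member.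

Next, look inside the two transition states. The reacting atoms form a ring of five atoms in each. Start with C2-C7, the bond at the carbon that carries the changed group, and then take O8-C9. Bond orders are Wiberg bond orders in the IAO basis, at B3LYP-D3(BJ)/def2-SVP. Comparing the members on these two bonds, the two members are about the same in the C2-C7 distance, the O8-C9 distance, the mean share of their change in bond order that the two forming bonds have made and the synchronicity, all at the transition state. Each member also has its own balance to report. At the transition state of the isopropyl member, C2-C7 and O8-C9 are about equally far along. Likewise, at the transition state of the 4-chlorophenyl member, C2-C7 and O8-C9 are about equally far along. And where does each saddle point sit along its path? The transition state is early in both members.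

Where does the step end? Both members end in the ring with the bromine on C9 and the methyl group on C7, and the reaction energy in electronic energy between the separate, relaxed molecules of the two sides at ωB97M-V/def2-TZVP//B3LYP-D3(BJ)/def2-SVP in the gas phase for the isopropyl member, -55.9 kcal/mol, and that for the 4-chlorophenyl member, -55.2 kcal/mol, are about the same.

One further comparison of the barriers closes the answer: the barrier in electronic energy above the separated molecules at B3LYP-D3(BJ)/def2-SVP in the gas phase for the 4-chlorophenyl member, 11.6 kcal/mol, is lower than that for the isopropyl member, 14.0 kcal/mol.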